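`C[CH:4]=O.C=N[CH:2]=[CH2:9]`

Take the named atoms C4, H4, C2 and C9 in `C[CH:4]=O.C=N[CH:2]=[CH2:9]>>C=N[CH:2]([C:4](C)=O)[CH3:9]`: which bonds between them have to be made and broken?

A carbon-carbon bond forms, a carbon-hydrogen bond forms, a carbon-hydrogen bond breaks and a carbon-carbon double bond becomes a single bond: this pattern the step shares with the other members of its class, steps that start from two molecules, all from a public data set, all recomputed at one level. Of a structure only the changing bonds, and which of them have an atom in common, decide on membership; 10 non-hydrogen atoms is the largest member's size.

What are the two molecules that meet? One, `C[CH:4]=O`, is acetaldehyde. Its carbonyl carbon is C4, and C4 carries a methyl group, a doubly bonded oxygen and H4. The other, `[CH2:9]=[CH:2]N=C`, is an imine with a vinyl group on its nitrogen. C2 is the vinyl carbon bonded to that nitrogen, and it carries one hydrogen. C9 is the methylene end of the vinyl group.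

Which atoms do the changes join and part? C4-H4 breaks. H4-C9 forms, which puts the aldehyde hydrogen on the methylene end. C4-C2 forms, which joins the carbonyl carbon to the vinyl carbon next to nitrogen. C2-C9 drops to a single bond.

What shape do the reacting atoms take at the saddle point? There C4, H4, C9 and C2 form a ring of four atoms.

What is new in the product, `C=N[CH:2]([CH3:9])[C:4](C)=O`? C2 now bears an acetyl group through C4, beside its nitrogen, its hydrogen and C9. C9 is now the carbon of a methyl group, and C4 is a ketone carbon.

In this class two molecules meet at the saddle point; its barriers here are measured from the separated molecules, at B3LYP-D3(BJ)/def2-SVP, on that level's own geometries and harmonic frequencies, each gas ideal at 1 atm, 298.15 K. Three terms lead from the electronic barrier to the free energy of activation: zero-point energy, thermal enthalpy, and minus the temperature times the entropy, each as a change. The electronic barrier of this step, 53.3 kcal/mol, becomes 65.5 kcal/mol in free energy: the correction amounts to +12.2 kcal/mol. Two molecules become one unit at the saddle point, so free motion turns into vibration: the entropy term alone comes to +13.2 kcal/mol. 72 steps of the class are counted: their median correction is +12.5 kcal/mol, and four of five run from +10.0 kcal/mol to +14.5 kcal/mol; this step's correction lies inside that range. An estimate for a further step of the class: its electronic barrier and 12.5 kcal/mol on top, give or take 2.5 kcal/mol; at least four counted steps in five bear that out. The rule's answer for this step is 65.8 kcal/mol, the calculated barrier 65.5 kcal/mol; they part by 0.3 kcal/mol: inside the margin. B3LYP-D3(BJ)/def2-SVP puts this step's electronic barrier too low: on the same geometries ωB97M-V/def2-TZVP gives 60.3 kcal/mol.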